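`Cl[C:3]#[N+:4][O-:6].COC(=O)[C:2](Cl)=[CH2:9]`

Two new bonds to make here: C3-C2 forms and O6-C9 forms, and no bond breaks. In the same step, C3-N4 drops to a double bond and C2-C9 drops to a single bond. Every atom of the two starting molecules ends up in the one product.

Molecule one is `Cl[C:3]#[N+:4][O-:6]`, a chain of three heavy atoms with a chlorine on its carbon end. C3 carries that chlorine and is triply bonded to N4, and N4 carries O6. As drawn, N4 has a formal positive charge and O6 a formal negative charge, and the molecule is neutral overall. C3 and O6 are the two ends of the chain, and these are the atoms that pick up new partners.

Molecule two is `COC(=O)[C:2](Cl)=[CH2:9]`, methyl chloroacrylate with the chlorine on the carbon that bears the ester. C2 holds that chlorine and the methyl ester group, and is double-bonded to C9. C9 is a plain methylene end with two hydrogens. The ester atoms carry no labels and take no part in the bond changes.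

Pairing: C3 goes onto the substituted carbon C2, and O6 goes onto the methylene carbon C9.

The product is `COC(=O)[C@@:2]1(Cl)[C:3](Cl)=[N:4][O:6][CH2:9]1`, a ring of five atoms running C2, C3, N4, O6, C9 and back to C2. The chlorine from the three-atom molecule stays on C3, which is now a ring carbon. C2 keeps its chlorine and its methyl ester group, and its four neighbours are all different: chlorine, the ester carbon, C3 and C9. That makes C2 a stereocentre, drawn here as one enantiomer. C9 stays a methylene, now sitting between C2 and O6.

This reaction's class has a card, which rests on 48 reactions of our own computing; each is, as drawn, a 1,3-dipolar cycloaddition of a nitrile oxide to an alkene, and has a path that joins its two ends; all of them are computed here along the path that bonds the substituted carbon of the alkene to the carbon end of the dipole, pair a nitrile oxide with a 1,1-disubstituted alkene, and vary in the group on the nitrile oxide's carbon and in the group on the acrylate carbon that bears the ester. At ωB97M-V/def2-TZVP//B3LYP-D3(BJ)/def2-SVP in the gas phase, all energies are electronic; a barrier counts from the separated molecules. The card's barriers have a median of 11.9 kcal/mol; eight of ten lie between 9.2 kcal/mol and 14.7 kcal/mol. Tried on its own members, each left out in turn, the median of the others misses the calculated barrier by 1.8 kcal/mol on the mean; 58% of these estimates lie within two kcal/mol. For this reaction the estimate, the median of the other members, is 11.9 kcal/mol. The barrier from the calculation itself is 9.4 kcal/mol. That lies inside the span of the card's middle eight tenths. The estimate is 2.5 kcal/mol too high; this miss is larger than the card's mean error, 1.8 kcal/mol. At the saddle point, C3-C2 measures 2.20 Å to 2.29 Å in eight of ten of the card's reactions, 2.24 Å by the card's estimate and 2.29 Å in the calculation; O6-C9 measures 2.11 Å to 2.25 Å in eight of ten of the card's reactions, 2.20 Å by the card's estimate and 2.21 Å in the calculation. By how far its bonds have changed, this is an early transition state.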